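Question: for the step below, what barrier does each available level of theory give on the same set of optimised structures, and how far apart do those levels put it?

Answer: in `COC(=O)[C:2](=[N+:4]=[N-:5])C(C)=O`, the diazo carbon C2 bears a methyl ester group and an acetyl group. C2 is bonded to N4, which carries the positive formal charge, and N4 is bonded to the terminal N5, which carries the negative one. In `[CH:7]#[C:8]Cc1ncco1`, the terminal carbon C7 bears a hydrogen. C8 bears a methylene group, and this links it to a five-membered ring holding one oxygen and one nitrogen. The reaction as drawn is `COC(=O)[C:2](C(C)=O)=[N+:4]=[N-:5].c1coc(C[C:8]#[CH:7])n1>>COC(=O)[C@:2]1(C(C)=O)[N:4]=[N:5][CH:7]=[C:8]1Cc1ncco1`. C2-C8 forms and N5-C7 forms, so a ring closes through C2, N4, N5, C7 and C8. C2-N4 drops to a single bond, C7-C8 drops from a triple to a double bond, and C2 keeps both the ester and the acetyl group in the product. The step drawn here, read from left to right, is a 1,3-dipolar cycloaddition of a diazo compound to an alkyne.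

At the saddle point, the reacting atoms form a ring of five atoms. This saddle point and the minima on both sides were optimised at B3LYP-D3(BJ)/def2-SVP, and every other level is a single point on those geometries. What does each of the other levels do to the barrier, and how high is the barrier at each? The setting, unless another is named: electronic energy, B3LYP-D3(BJ)/def2-SVP, the gas phase, with a barrier measured from the separated molecules.

The shifts come before the barriers, starting with the two levels that share a basis set. With B3LYP-D3(BJ)/def2-SVP as the reference, B3LYP/6-31G(d)//B3LYP-D3(BJ)/def2-SVP gives a barrier, counted from the separated molecules, that is 10.2 kcal/mol higher, in electronic energy in the gas phase. Keeping that basis set and turning to the other functional, with B3LYP-D3(BJ)/def2-SVP as the reference, M06-2X/6-31G(d)//B3LYP-D3(BJ)/def2-SVP gives a barrier, counted from the separated molecules, that is 4.4 kcal/mol higher, in electronic energy in the gas phase. For the remaining level, which has its own functional and basis set, with B3LYP-D3(BJ)/def2-SVP as the reference, ωB97M-V/def2-TZVP//B3LYP-D3(BJ)/def2-SVP gives a barrier, counted from the separated molecules, that is 7.8 kcal/mol higher, in electronic energy in the gas phase.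

Now for the barriers themselves, in the same order of levels: with the saddle point and the minima on both sides kept as optimised at B3LYP-D3(BJ)/def2-SVP, the barrier in electronic energy above the separated molecules in the gas phase comes to 15.6 kcal/mol at B3LYP-D3(BJ)/def2-SVP, 25.8 kcal/mol at B3LYP/6-31G(d), 20.0 kcal/mol at M06-2X/6-31G(d) and 23.4 kcal/mol at ωB97M-V/def2-TZVP.

What about the energy of the whole step? The step as drawn has a reaction energy of -43.2 kcal/mol between the separate, relaxed molecules of the two sides, in electronic energy at B3LYP-D3(BJ)/def2-SVP in the gas phase. The next value is a reaction energy of -35.0 kcal/mol between the separate, relaxed molecules of the two sides, in electronic energy at B3LYP/6-31G(d)//B3LYP-D3(BJ)/def2-SVP in the gas phase. Then comes a reaction energy of -46.4 kcal/mol between the separate, relaxed molecules of the two sides, in electronic energy at M06-2X/6-31G(d)//B3LYP-D3(BJ)/def2-SVP in the gas phase. For the remaining level, the calculation gives a reaction energy of -43.3 kcal/mol between the separate, relaxed molecules of the two sides, in electronic energy at ωB97M-V/def2-TZVP//B3LYP-D3(BJ)/def2-SVP in the gas phase.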